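`CC(=O)[CH:1]=[N+:8]=[N-:6].CC(=O)[C:5](C)=[CH2:7]`

Two bonds have to be made, C1-C7 and N6-C5, and each of them joins one molecule to the other. In the same step, C1-N8 drops to a single bond and C7-C5 drops to a single bond. N8-N6 is drawn as a double bond on both sides of the arrow, and no bond is drawn as broken outright. The whole change reads `CC(=O)[CH:1]=[N+:8]=[N-:6].CC(=O)[C:5](C)=[CH2:7]>>CC(=O)[C@H:1]1[N:8]=[N:6][C@:5](C)(C(C)=O)[CH2:7]1`.

One molecule, `CC(=O)[CH:1]=[N+:8]=[N-:6]`, is a ketone whose acetyl group stands on C1. That carbon carries one hydrogen and is doubly bonded to N8, the central atom of a chain of two nitrogens. N8 bears a formal positive charge, and the terminal atom N6 bears a formal negative charge. The other molecule, `CC(=O)[C:5](C)=[CH2:7]`, is a ketone as well. Its acetyl group stands on C5, which also carries a methyl group and is doubly bonded to C7. C7 is a methylene carbon with two hydrogens and no other group. Each of the two carbons C1 and C5 therefore has an acetyl group directly attached.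

The product, `CC(=O)[C@H:1]1[N:8]=[N:6][C@:5](C)(C(C)=O)[CH2:7]1`, is a single ring of five atoms. Going round it from C1, the ring atoms are N8, N6, C5 and C7, and C7 closes back onto C1. The one double bond in the ring lies between the two nitrogens. C1 retains its hydrogen and its acetyl group, and it is a ring carbon bonded to N8 and C7. C5 retains its methyl and acetyl groups, carries no hydrogen, and is bonded to N6 and C7. C7 is the ring's methylene carbon and stands between C1 and C5. The two acetyl groups thus end up as substituents on the two ring carbons attached to nitrogen, each with its carbon-oxygen double bond drawn as in the starting ketone. Both C1 and C5 are stereocentres in the product as drawn.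

As drawn, this reaction is a 1,3-dipolar cycloaddition of a diazo compound to an alkene; a card of that class is counted over 55 such reactions that we have computed ourselves, each with a path that joins its two ends; all of them are computed here along the path that bonds the substituted carbon of the alkene to the nitrogen end of the dipole, pair a diazo compound with a 1,1-disubstituted alkene, and vary in the group on the diazo carbon and in the second group on the carbon that bears a methyl group. A barrier counts from the separated molecules; all energies are electronic, at ωB97M-V/def2-TZVP//B3LYP-D3(BJ)/def2-SVP in the gas phase. The card's median barrier is 16.9 kcal/mol, and eight of ten of its barriers lie between 11.4 kcal/mol and 22.4 kcal/mol. The card's test on itself: each member is left out in turn and given the median of the others; the mean absolute error is 3.8 kcal/mol, and 31% of the estimates lie within two kcal/mol. For this reaction the estimate, the median of the other members, is 16.9 kcal/mol. Its calculated barrier is 16.1 kcal/mol. That lies inside the span of the card's middle eight tenths. The estimate missed by 0.8 kcal/mol, too high; that is smaller than the card's mean error of 3.8 kcal/mol. At the saddle point, C1-C7: between 2.11 Å and 2.24 Å in eight of ten of the card's reactions, 2.20 Å by the card's estimate, 2.12 Å in the calculation; N6-C5: between 2.21 Å and 2.47 Å in eight of ten of the card's reactions, 2.33 Å by the card's estimate, 2.31 Å in the calculation. Judged by how far the bond changes have come, the transition state is early.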